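The question is what barrier the step `N[C:4](=[O:5])[C:2](N)=[C:9](O)O>>N[C:4]1=[C:2](N)[C:9](O)(O)[O:5]1` has at each of two kinds of calculation on one set of geometries, where it stands among its class, and what carries over to a next step of that class. A class here gathers steps in which the same bonds change; in this step a carbon-oxygen bond forms, a carbon-carbon single bond becomes a double bond, a carbon-carbon double bond becomes a single bond and a carbon-oxygen double bond becomes a single bond; its fellow members are steps that start from one molecule, from a public data set, recomputed here. The class takes in which changing bonds share an atom and leaves out all else in a structure; in size the members go up to 9 non-hydrogen atoms.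

The reactant is an open chain of three carbons with an amide group at one end. C4 is the carbonyl carbon of that amide: it carries an amino group, and O5 is doubly bonded to it. C2, joined to C4 by a single bond, carries another amino group and is doubly bonded to C9. C9 carries two hydroxyl groups. Four atoms stand in a row, C9, C2, C4 and O5, and the new bond joins the two ends of that row. C9-O5 forms, between the carbon with the two hydroxyl groups and the carbonyl oxygen. C9-C2 drops to a single bond, C4-C2 rises to a double bond and C4-O5 drops to a single bond. At the saddle point the reacting atoms form a ring of four atoms. What is new in the product is a ring of four atoms holding one oxygen: O5 now has two single bonds, one to C4 and one to C9, and C9 has four single bonds, with O5 as its new neighbour.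

Electronic energies in the gas phase, barriers from the minimum at the reactant end of the path; both levels on geometries from B3LYP-D3(BJ)/def2-SVP. This step's barrier reads 59.0 kcal/mol at B3LYP-D3(BJ)/def2-SVP and 54.0 kcal/mol at ωB97M-V/def2-TZVP, a move by -5.0 kcal/mol. In its class, 123 steps computed alike, the same change comes to -2.1 kcal/mol in the median and to between -4.3 kcal/mol and -0.6 kcal/mol in eight of ten: this step lies under the lower end of that span. A median move of -2.1 kcal/mol is less than the scatter around it: the allowance counts for more than the median; what carries over to a next step computed alike is the barrier at B3LYP-D3(BJ)/def2-SVP plus the class's median, with an allowance of 2.2 kcal/mol, as an estimate of the barrier at ωB97M-V/def2-TZVP: it held in eight of ten or more of these steps. With nothing added this step's barriers at B3LYP-D3(BJ)/def2-SVP and at ωB97M-V/def2-TZVP lie 5.0 kcal/mol apart; the sum with the median, 56.9 kcal/mol, is 2.9 kcal/mol off, outside the allowance. This step is itself among the 123 steps counted.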